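`C/[CH:2]=[CH:1]/[CH:3]=[CH:6]/Cl.C[CH:7]=[O:8]`

The bonds change in a ring of six atoms at the saddle point: C2, C1, C3 and C6 from the chlorodiene `C/[CH:2]=[CH:1]/[CH:3]=[CH:6]/Cl`, C7 and O8 from the aldehyde `C[CH:7]=[O:8]`. Reading the drawn structures, two bonds form. C6-C7 forms between the carbon that bears chlorine and the carbonyl carbon. C2-O8 forms between the carbon that bears the methyl group and the carbonyl oxygen. Inside the diene, C6-C3 drops to a single bond and C1-C2 drops to a single bond, while C3-C1 rises to a double bond. C7-O8 drops to a single bond as well. What comes out is `C[C@@H]1C=C[C@H](Cl)[C@H](C)O1`, an oxygen-containing ring with one double bond left in it, and the approach located in the calculation is the endo one.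

For someone planning to use such a number, two things are open. How high is the barrier of this step? And how much does the answer depend on the level named beside it?

All structures, the saddle point and the minima on both sides, were optimised at B3LYP-D3(BJ)/def2-SVP; every other level is a single point on those structures. One convention applies throughout: barriers are counted from the separated molecules; unless something else is named they are given in electronic energy, in the gas phase, at B3LYP-D3(BJ)/def2-SVP. With its own geometries, the calculation gives a barrier of 18.0 kcal/mol in electronic energy above the separated molecules at B3LYP-D3(BJ)/def2-SVP in the gas phase. The product side comes out as a -26.5 kcal/mol reaction energy in electronic energy between the separate, relaxed molecules of the two sides at B3LYP-D3(BJ)/def2-SVP in the gas phase.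

Now the same method with the dispersion term left out. Here the result is a barrier of 26.7 kcal/mol in electronic energy above the separated molecules at B3LYP/def2-SVP//B3LYP-D3(BJ)/def2-SVP in the gas phase. Stated as a difference, at B3LYP-D3(BJ)/def2-SVP, in electronic energy, the D3(BJ) dispersion term lowers the barrier, counted from the separated molecules, by 8.6 kcal/mol. The reaction energy belonging to it is a -19.0 kcal/mol reaction energy in electronic energy between the separate, relaxed molecules of the two sides at B3LYP/def2-SVP//B3LYP-D3(BJ)/def2-SVP in the gas phase.

Next comes a different level, which yields a barrier of 20.1 kcal/mol in electronic energy above the separated molecules at M06-2X/6-31G(d)//B3LYP-D3(BJ)/def2-SVP in the gas phase. As for the shift, set against B3LYP-D3(BJ)/def2-SVP, M06-2X/6-31G(d)//B3LYP-D3(BJ)/def2-SVP raises the barrier, counted from the separated molecules, by 2.1 kcal/mol, both in electronic energy in the gas phase. Its value for the product side is a -33.5 kcal/mol reaction energy in electronic energy between the separate, relaxed molecules of the two sides at M06-2X/6-31G(d)//B3LYP-D3(BJ)/def2-SVP in the gas phase.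

What does the remaining level say? It returns a barrier of 23.6 kcal/mol in electronic energy above the separated molecules at ωB97X-D/6-311+G(d,p)//B3LYP-D3(BJ)/def2-SVP in the gas phase, along with a -27.0 kcal/mol reaction energy in electronic energy between the separate, relaxed molecules of the two sides at ωB97X-D/6-311+G(d,p)//B3LYP-D3(BJ)/def2-SVP in the gas phase. Against the geometry's own level, set against B3LYP-D3(BJ)/def2-SVP, ωB97X-D/6-311+G(d,p)//B3LYP-D3(BJ)/def2-SVP raises the barrier, counted from the separated molecules, by 5.6 kcal/mol, both in electronic energy in the gas phase.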